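`C[C:8](/[CH:9]=[C:7](/c1ccncc1)[CH:3]=[CH2:6])=[C:1]=O`

Only C1-C6 has to be made, and every bond of the chain survives in some form, as `C[C:8](/[CH:9]=[C:7](/c1ccncc1)[CH:3]=[CH2:6])=[C:1]=O>>C[C:8]1=[CH:9][C:7](c2ccncc2)=[CH:3][CH2:6][C:1]1=O` draws it. The step drawn here, read from left to right, is a six-electron ring closure of a dienylketene to a cyclohexa-2,4-dienone.

The molecule on the left is an open chain. C1 is the ketene carbon, carrying the oxygen by a double bond and joined by another double bond to C8. C8 bears a methyl group and is singly bonded to C9, a carbon with one hydrogen. C9 is double-bonded to C7, which bears a pyridine ring through the ring carbon opposite the nitrogen. From C7 a single bond runs to C3, and C3 is double-bonded to C6, the methylene end of the chain. On the right stands a ring of six carbons with a ketone in it, carrying a methyl group and a pyridine ring as substituents. On that side C1 is the ketone carbon and C6 a ring methylene with two hydrogens. C1-C8 drops to a single bond, C9-C7 drops to a single bond and C3-C6 drops to a single bond. C8-C9 rises to a double bond and C7-C3 rises to a double bond.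

A reaction energy is the difference between the minima at the two ends of the path; the energies are electronic, in the gas phase; the two levels differ in how the energy is computed, not in the structures: the geometries are those of B3LYP-D3(BJ)/def2-SVP. At M06-2X/def2-TZVP this step's reaction energy is -31.3 kcal/mol; at ωB97M-V/def2-TZVP it is -33.3 kcal/mol: a shift of -2.0 kcal/mol. Over 67 counted steps of this class, the shift has its median at -2.0 kcal/mol; -2.4 kcal/mol to -1.8 kcal/mol holds eight of ten; this step, one of those counted, lies inside that span. Given a further step of the class, take 2.0 kcal/mol off the value at M06-2X/def2-TZVP, and the result estimates that step's reaction energy at ωB97M-V/def2-TZVP, allowing 0.4 kcal/mol, that span's farthest reach from its median; what the margin covers is the shift's spread among the counted steps, not the error of either level. Worked on this step, -31.3 kcal/mol less 2.0 kcal/mol makes -33.3 kcal/mol: the value at ωB97M-V/def2-TZVP, to the tenth.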